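Student: In `[H]/N=[C:7](C)/[N+:6](=[CH:8]\C)[C-:4](C)C>>[H]/N=[C:7](\C)[C:4](C)(C)/[N:6]=[CH:8]/C`, which bonds have to be made and broken, and what margin do I keep on the barrier of a further step of this sort?

Tutor: The bond to make is C4-C7, and the bond to break is C7-N6. The steps classed with this one are steps that start from one molecule, taken from a public data set and computed anew; they share one pattern of bonds with it: a carbon-carbon bond forms and a carbon-nitrogen bond breaks. Membership goes by the changing bonds and by which of them share an atom, not by what else the molecule bears; the largest member has 10 non-hydrogen atoms.

Take the reactant one atom at a time, as drawn. It is an open-chain molecule with no ring, and it carries two formal charges on neighbouring atoms. N6 bears the plus charge and has three partners: C7 and C4 by single bonds, and C8 by a double bond. C4 bears the minus charge and holds two methyl groups besides N6. C8 holds one hydrogen and one methyl group. C7 is an imine carbon: it holds a methyl group, a double bond to a nitrogen that bears one hydrogen, and N6.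

N6 and C4, the atom that C7 gives up and the atom that it takes on, are neighbours in the reactant. At the saddle point C4, N6 and C7 form a three-membered ring, and C8 lies outside it.

The product is neutral, and C4-C7 is its new bond. C4 now bears no charge and holds two methyl groups, C7 and N6. N6 now bears no charge and has two partners, C4 and C8.

In this class one molecule passes through the saddle point; level, geometries and harmonic frequencies: B3LYP-D3(BJ)/def2-SVP; an ideal gas, 298.15 K, 1 atm; barriers count from the minimum at the reactant end of the path. To reach a free energy of activation the electronic barrier is corrected for zero-point energy, for thermal enthalpy and, through minus the temperature times its change, for entropy. For this step the calculation gives 23.6 kcal/mol in electronic energy and 24.4 kcal/mol in free energy: its correction is +0.8 kcal/mol. Over 135 counted steps of the class: a median correction of -1.6 kcal/mol, -3.1 kcal/mol to -0.2 kcal/mol for four in five; this step's correction lies over that range. The rule to carry over: electronic barrier less 1.6 kcal/mol gives the barrier in free energy, within 1.5 kcal/mol for at least four in five counted steps. Applied here the rule yields 22.0 kcal/mol, the calculation 24.4 kcal/mol; that leaves 2.4 kcal/mol, which is outside the margin.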